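What strikes the eye first in `FC(F)(F)[C:1](=[NH:7])[O:5][CH2:3]/[CH:2]=[CH:6]/c1ccc(Br)cc1>>FC(F)(F)[C:1]([NH:7][C@H:6](c1ccc(Br)cc1)[CH:2]=[CH2:3])=[O:5]`? The forecaster thought first of the trade at C1. It reasoned that a carbon-nitrogen double bond would give way to a far more stable carbon-oxygen double bond.

The step drawn here, read from left to right, is a [3,3]-sigmatropic rearrangement of an allylic imidate to an amide (the Overman type). On the left, C1 carries the trifluoromethyl group, N7 and O5. O5 is joined to the methylene C3, C3 is joined to C2, and C6 bears the bromophenyl ring. On the right, N7 is bonded to C6, and C3 is a methylene end double-bonded to C2. As drawn, N7-C6 forms and O5-C3 breaks. C1-O5 rises to a double bond and N7-C1 drops to a single bond. C3-C2 rises to a double bond and C2-C6 drops to a single bond.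

How would the two bonds that form and break move? The forecaster reasoned that the trifluoromethyl group would pull electron density from N7. It concluded that N7 would be a modest nucleophile. It expected the breaking of O5-C3 to run somewhat ahead of the forming of N7-C6. The forecaster argued that the bromophenyl ring on C6 would stabilise partial positive charge developing there as O5-C3 loosened. It pictured a loose transition state. It guessed a length for each of these two bonds.

Where on the path would the transition state lie? The forecaster reasoned that a strongly exergonic step should have no late transition state. It judged that the two bond changes would be advanced to a like degree. It concluded that the transition state would be central.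

How high would the climb be? The forecaster assumed that the barrier would be one for heating to overcome. It thought that the benzylic position of C6 would help compared with a simple alkyl case.

Now the geometry in the calculation. At the transition state the reacting atoms form a ring of six atoms, in a chair. The optimised saddle point has N7-C6 at 2.26 Å at the transition state, against N7-C6 at 1.47 Å at the product end of the path. The blind forecast of 2.30 Å for N7-C6 at the transition state was 0.04 Å too long, which counts as a hit.

The breaking bond comes next. The path opens with O5-C3 at 1.45 Å at the reactant end of the path and arrives at O5-C3 at 2.10 Å at the transition state. The forecast of 2.02 Å for O5-C3 was 0.08 Å too short, which counts as a hit.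

How far have the bonds come at that point? By bond order is meant the Wiberg bond order in the IAO basis, by charge the IAO charge, at B3LYP-D3(BJ)/def2-SVP. The forming bond shows an N7-C6 bond order of 0.27 at the transition state, and the breaking bond shows an O5-C3 bond order of 0.29. On C1 the computed structure has a C1-O5 bond order of 1.43 and an N7-C1 bond order of 1.52. On C2 it has a C3-C2 bond order of 1.51 and a C2-C6 bond order of 1.41. N7-C6 stands at 28% of its change in bond order, and O5-C3 stands at 68% of its change in bond order. That puts the two changes further apart than in the forecaster's guess that they would be advanced to a like degree. The two forming and breaking bonds have made 48% of their change in bond order on average. The blind forecast that the transition state would be central holds: the transition state is central.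

What remains is the energy. Energies are given in free energy (low modes after Grimme, 1 atm) at ωB97M-V/def2-TZVP//B3LYP-D3(BJ)/def2-SVP in the gas phase and a barrier is counted from the minimum at the reactant end of the path, unless something else is named. The step as a whole comes with a reaction energy of -13.1 kcal/mol at ωB97M-V/def2-TZVP//B3LYP-D3(BJ)/def2-SVP in the gas phase, in free energy (low modes after Grimme, 1 atm), between the minima at the two ends of the path. For the climb to the transition state, the calculation gives a barrier of 35.2 kcal/mol at ωB97M-V/def2-TZVP//B3LYP-D3(BJ)/def2-SVP in the gas phase, in free energy (low modes after Grimme, 1 atm), above the minimum at the reactant end of the path. The blind forecast of 27.0 kcal/mol for the barrier in free energy (low modes after Grimme, 1 atm) above the minimum at the reactant end of the path at ωB97M-V/def2-TZVP//B3LYP-D3(BJ)/def2-SVP in the gas phase was 8.2 kcal/mol too low.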